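`c1ccc([C:8]#[N+:1][CH2-:4])cc1.FC(F)(F)C[C:5]#[CH:2]>>FC(F)(F)C[C:5]1=[CH:2][CH2:4][N:1]=[C:8]1c1ccccc1`

`c1ccc([C:8]#[N+:1][CH2-:4])cc1.COC(=O)OC[C:5]#[CH:2]>>COC(=O)OC[C:5]1=[CH:2][CH2:4][N:1]=[C:8]1c1ccccc1`

The two reactions shown share their class: either one, taken from left to right as drawn, is a 1,3-dipolar cycloaddition of a nitrile ylide to an alkyne.

In both the trifluoromethyl member and the methoxycarbonyloxy member, the left-hand side holds the same nitrile ylide beside a terminal alkyne, and the right-hand side holds one molecule. In the ylide, C8 carries the phenyl ring and is triply bonded to N1, which bears the positive formal charge; N1 is bonded to C4, a methylene end with the negative formal charge. In the alkyne, C2 carries the terminal hydrogen and C5 carries the side chain. Two bonds form: C8-C5 and C4-C2. They close a five-membered ring of C5, C2, C4, N1 and C8, and the right-hand side has no formal charges. C5-C2, triple on the left-hand side, is a double bond on the right-hand side, and the triple bond between the ylide's nitrogen and carbon is a double bond there as well. No pair of bonded atoms is parted.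

One group is changed: the trifluoromethyl member has a trifluoromethyl group where the methoxycarbonyloxy member has a methoxycarbonyloxy group, attached through oxygen. On the left-hand side, this group stands on the methylene carbon attached to the alkyne carbon C5. On the right-hand side, it stands on that same methylene carbon, attached to the ring carbon C5. On each side, that methylene carbon separates the group from C5, so the group stands not on an atom whose bonds change but on a neighbour of one.

Reactants and products keep the structures optimised at B3LYP-D3(BJ)/def2-SVP, where their harmonic frequencies are computed as well; which member has the lower, that is the more negative, reaction energy is said only for differences above 1.0 kcal/mol; what is compared throughout is the reaction energy at B3LYP-D3(BJ)/def2-SVP in the gas phase; one definition serves both members: right-hand side less left-hand side, taken between the separate, relaxed molecules of the two sides; the conditions behind a free energy are an ideal gas at 1 atm for each molecule, and 298.15 K; two molecules end as one in both reactions: translation and rotation are given up for vibration, a loss of entropy that the free energy counts and the electronic energy does not.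

The trifluoromethyl member's reaction energy in electronic energy amounts to -92.9 kcal/mol, the methoxycarbonyloxy member's to -95.1 kcal/mol; the two differ by 2.2 kcal/mol, with the methoxycarbonyloxy member the lower.

In free energy the trifluoromethyl member shows a reaction energy of -73.0 kcal/mol, the methoxycarbonyloxy member one of -74.5 kcal/mol, so that the methoxycarbonyloxy member lies 1.5 kcal/mol lower.

The difference, the methoxycarbonyloxy member's reaction energy less the trifluoromethyl member's, is what a formal exchange would cost or give: the methoxycarbonyloxy member's reaction forwards together with the trifluoromethyl member's backwards.

The shifts from electronic energy to free energy are +19.9 kcal/mol (the trifluoromethyl member) and +20.6 kcal/mol (the methoxycarbonyloxy member); the difference between the two changes by 0.7 kcal/mol, from -2.2 kcal/mol to -1.5 kcal/mol.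

From 305 reactions of this class 330 pairs were formed and counted: the median sizes are 19.2 kcal/mol for the shift of a reaction energy and 0.4 kcal/mol for the change of a difference; in eight pairs out of ten the change stays at 0.8 kcal/mol or less; a lower member can be named in electronic energy in 193 pairs: in free energy the same member is lower in 169, the other in none, and the call is too close in 24; this pair is one of the pairs counted for the class.

If a pair is a new one of this class, take the difference in free energy to be its value in electronic energy: within 0.8 kcal/mol of that value eight times out of ten; in 169 of the 193 ranked pairs the lower member stays the same; single reaction energies are shifted at least twice as much, 19.2 kcal/mol against 0.4 kcal/mol in the median; what is measured is the change of the kind of energy, not the error of the harmonic treatment.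

The rule, applied to this pair, misses by 0.7 kcal/mol, within the 0.8 kcal/mol allowed; the ranking is the same both times: the methoxycarbonyloxy member lies lower in electronic energy and in free energy.

How often such an estimate holds was counted on some computed cases of the class; for further cases it may hold less often.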